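Look at what sits on the reacting atoms in `CO[C@H:9]1[CH:5]=[C:1](C[Si](C)(C)C)[C:7]1=O>>CO/[CH:9]=[CH:5]/[C:1](C[Si](C)(C)C)=[C:7]=O`. C9 carries a methoxy group and a hydrogen, C5 carries a hydrogen, C1 carries a trimethylsilylmethyl group, and C7 is the carbonyl carbon. The reactant is a four-membered ring. On the right, C7-C9 breaks, C5-C9 rises to a double bond, C1-C5 drops to a single bond and C7-C1 rises to a double bond. As drawn, from left to right, this step is an electrocyclic ring opening of a cyclobutenone to a vinylketene.

How high should the barrier be? The forecaster reasoned that the height would depend on how easily the ring stretches open while C9 rotates. The methoxy group on C9 should ease the saddle point if it rotates outward. The forecaster thought that its lone pair would mix with the emptying ring bond. The trimethylsilylmethyl group on C1 should add a mild donation through its carbon-silicon bond. The forecaster concluded that the barrier would lie noticeably below that of an unsubstituted cyclobutenone.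

And where should the step end? The forecaster argued that opening the ring would pay while turning a normal ketone into a ketene would cost. The forecaster expected the conjugated enol ether of the product to push electrons into the ketene and tip the balance toward the open form.

Now to the numbers. Energies are given in electronic energy at ωB97M-V/def2-TZVP//B3LYP-D3(BJ)/def2-SVP in the gas phase, unless something else is named, and a barrier is counted from the reactant at its lowest located minimum. The calculation arrives at a 27.3 kcal/mol barrier in electronic energy above the reactant at its lowest located minimum at ωB97M-V/def2-TZVP//B3LYP-D3(BJ)/def2-SVP in the gas phase. On that climb, the blind forecast of 25.0 kcal/mol for the barrier in electronic energy above the reactant at its lowest located minimum at ωB97M-V/def2-TZVP//B3LYP-D3(BJ)/def2-SVP in the gas phase was 2.3 kcal/mol too low.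

From where do you count? Take the other starting point, and the computed path shows a 27.0 kcal/mol barrier in electronic energy above the minimum at the reactant end of the path at ωB97M-V/def2-TZVP//B3LYP-D3(BJ)/def2-SVP in the gas phase.

What happens if you keep the geometries and change the level? Keeping the structures of the saddle point and of the minima on both sides as B3LYP-D3(BJ)/def2-SVP gave them, the barrier in electronic energy above the reactant at its lowest located minimum in the gas phase is 24.4 kcal/mol at B3LYP-D3(BJ)/def2-SVP, 24.7 kcal/mol at B3LYP-D3(BJ)/6-31G(d), 21.8 kcal/mol at B3LYP-D3(BJ)/def2-TZVP, 26.9 kcal/mol at ωB97X-D/def2-TZVP and 27.3 kcal/mol at ωB97M-V/def2-TZVP. Take the changes one at a time. In electronic energy in the gas phase, the change from B3LYP-D3(BJ)/def2-SVP to B3LYP-D3(BJ)/6-31G(d)//B3LYP-D3(BJ)/def2-SVP moves the barrier, counted from the reactant at its lowest located minimum, by 0.3 kcal/mol, which counts as about the same. Then, in electronic energy in the gas phase, the change from B3LYP-D3(BJ)/def2-SVP to B3LYP-D3(BJ)/def2-TZVP//B3LYP-D3(BJ)/def2-SVP lowers the barrier, counted from the reactant at its lowest located minimum, by 2.6 kcal/mol. Finally, in electronic energy in the gas phase, the change from B3LYP-D3(BJ)/def2-SVP to ωB97X-D/def2-TZVP//B3LYP-D3(BJ)/def2-SVP raises the barrier, counted from the reactant at its lowest located minimum, by 2.5 kcal/mol.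

Where does the step lead? The path closes with a reaction energy in electronic energy between the minima at the two ends of the path at ωB97M-V/def2-TZVP//B3LYP-D3(BJ)/def2-SVP in the gas phase that comes to 3.8 kcal/mol. Beside it stands a reaction energy in electronic energy between the minima at the two ends of the path at B3LYP-D3(BJ)/def2-SVP in the gas phase that comes to 0.9 kcal/mol. The two sides show a reaction energy in electronic energy between the separate, relaxed molecules of the two sides at ωB97M-V/def2-TZVP//B3LYP-D3(BJ)/def2-SVP in the gas phase that comes to 2.0 kcal/mol. The blind forecast of -2.0 kcal/mol for the reaction energy in electronic energy between the separate, relaxed molecules of the two sides at ωB97M-V/def2-TZVP//B3LYP-D3(BJ)/def2-SVP in the gas phase was 4.0 kcal/mol too low.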